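As drawn, `C[C:3]1=[N+:8]([O-:1])CCC1.C/[CH:6]=[CH:2]\C=O>>C[C@:3]12CCC[N:8]1[O:1][C@@H:2](C=O)[C@H:6]2C` places a methyl group on C3, in a ring of five atoms that also holds N8, and N8 bears the formal positive charge while O1 on it bears the negative one. In the second reactant a double bond joins C6 and C2, with a methyl group on C6 and the formyl group on C2.

The step drawn here, read from left to right, is a 1,3-dipolar cycloaddition of a nitrone to an alkene.

C3-C6 forms and O1-C2 forms. C3-N8 drops to a single bond, and C6-C2 drops to a single bond. The transition state examined here is endo, with the formyl group s-cis to the C6-C2 double bond, and its reacting atoms form a ring of five atoms.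

The forecaster reasoned that C3 would become a quaternary centre at some cost. The forecaster thought that the cis alkene would push the barrier up further. The forecaster argued that trading two pi bonds for two new single bonds should release a great deal of energy. It reasoned that the new quaternary carbon and the fused rings would reduce that gain.

Energies are given in electronic energy at ωB97M-V/def2-TZVP//B3LYP-D3(BJ)/def2-SVP in the gas phase and a barrier is counted from the separated molecules, unless something else is named. The calculation gives a barrier of 12.8 kcal/mol at ωB97M-V/def2-TZVP//B3LYP-D3(BJ)/def2-SVP in the gas phase, in electronic energy, above the separated molecules. The blind forecast of 17.0 kcal/mol for the barrier in electronic energy above the separated molecules at ωB97M-V/def2-TZVP//B3LYP-D3(BJ)/def2-SVP in the gas phase came out 4.2 kcal/mol too high.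

That figure is only the first of several for one saddle point. Zero-point energy brings it to a barrier of 15.0 kcal/mol at ωB97M-V/def2-TZVP//B3LYP-D3(BJ)/def2-SVP in the gas phase, in electronic energy with zero-point energy, above the separated molecules. The next kind of energy yields a barrier of 14.0 kcal/mol at ωB97M-V/def2-TZVP//B3LYP-D3(BJ)/def2-SVP in the gas phase, in enthalpy, above the separated molecules. Free energy then carries the step to a barrier of 29.2 kcal/mol at ωB97M-V/def2-TZVP//B3LYP-D3(BJ)/def2-SVP in the gas phase, in free energy (harmonic, 1 atm), above the separated molecules. The treatment of the low modes leaves a barrier of 29.4 kcal/mol at ωB97M-V/def2-TZVP//B3LYP-D3(BJ)/def2-SVP in the gas phase, in free energy (low modes after Grimme, 1 atm), above the separated molecules.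

The standard state of a free energy fixes the reference pressure or concentration of each species, and for a dissolved species that reference is a concentration in moles per litre. The change of standard state brings a barrier of 27.3 kcal/mol at ωB97M-V/def2-TZVP//B3LYP-D3(BJ)/def2-SVP in the gas phase, in free energy (harmonic, 1 M), above the separated molecules. Its counterpart for the low modes is a barrier of 27.5 kcal/mol at ωB97M-V/def2-TZVP//B3LYP-D3(BJ)/def2-SVP in the gas phase, in free energy (low modes after Grimme, 1 M), above the separated molecules.

The level of theory is the remaining variable on this list. Here, one set of structures, the saddle point and the minima on both sides as optimised at B3LYP-D3(BJ)/def2-SVP, gives a barrier in electronic energy above the separated molecules in the gas phase of 6.9 kcal/mol at B3LYP-D3(BJ)/def2-SVP, 17.9 kcal/mol at B3LYP/6-31G(d), 11.3 kcal/mol at M06-2X/6-311+G(d,p), 5.2 kcal/mol at PBE0-D3(BJ)/def2-SVP and 12.8 kcal/mol at ωB97M-V/def2-TZVP. Taken level by level, set against B3LYP-D3(BJ)/def2-SVP, B3LYP/6-31G(d)//B3LYP-D3(BJ)/def2-SVP raises the barrier, counted from the separated molecules, by 11.0 kcal/mol; both barriers are in electronic energy in the gas phase. In the same comparison, set against B3LYP-D3(BJ)/def2-SVP, M06-2X/6-311+G(d,p)//B3LYP-D3(BJ)/def2-SVP raises the barrier, counted from the separated molecules, by 4.4 kcal/mol; both barriers are in electronic energy in the gas phase. The third comparison is that set against B3LYP-D3(BJ)/def2-SVP, PBE0-D3(BJ)/def2-SVP//B3LYP-D3(BJ)/def2-SVP lowers the barrier, counted from the separated molecules, by 1.7 kcal/mol; both barriers are in electronic energy in the gas phase.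

The path ends with a -13.1 kcal/mol reaction energy at ωB97M-V/def2-TZVP//B3LYP-D3(BJ)/def2-SVP in the gas phase, in electronic energy, between the minima at the two ends of the path. The same path has a -3.9 kcal/mol reaction energy at B3LYP-D3(BJ)/def2-SVP in the gas phase, in electronic energy, between the minima at the two ends of the path. The step has a -26.9 kcal/mol reaction energy at ωB97M-V/def2-TZVP//B3LYP-D3(BJ)/def2-SVP in the gas phase, in electronic energy, between the separate, relaxed molecules of the two sides. The blind forecast of -22.0 kcal/mol for the reaction energy in electronic energy between the separate, relaxed molecules of the two sides at ωB97M-V/def2-TZVP//B3LYP-D3(BJ)/def2-SVP in the gas phase came out 4.9 kcal/mol too high.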